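One position varies in this series: the group carried by the methylene carbon next to the alkyne. Four groups are tried there: 3-pyridyl, dimethylcarbamoyl, ethoxycarbonyl and 2-pyridyl. The reaction is best read from one member, the 3-pyridyl case: `[CH2:3]=[S+:9][O-:8].c1cncc(C[C:5]#[CH:6])c1>>c1cncc(C[C:5]2=[CH:6][O:8][S:9][CH2:3]2)c1`. The partner that stays the same in all four members is `[CH2:3]=[S+:9][O-:8]`, a chain of three atoms, C3, S9 and O8, with a formal positive charge on sulfur and a formal negative charge on oxygen. Its counterpart in this member is `[CH:6]#[C:5]Cc1cccnc1`, whose alkyne carbons are C5 and C6, with C6 the end that bears hydrogen.

Two bonds form, C3-C5 and O8-C6, and the chain closes onto the alkyne. C3-S9 drops to a single bond. The drawn product carries no formal charges, and its ring holds C5, C6, O8, S9 and C3, with a double bond between C5 and C6. In all four members the reacting atoms form a ring of five atoms at the transition state.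

What differs lies outside that ring. In every member a methylene carbon stands between the varied group and C5, and no atom of the group is among the reacting atoms. As drawn, the members fall into two pairs. The pyridyl pair joins the methylene carbon to a carbon of a pyridine ring. In `C#CCc1ccccn1` the ring nitrogen is bonded directly to that ring carbon, while in the 3-pyridyl member one ring carbon lies between them. The carbonyl pair joins the methylene carbon to a carbonyl carbon, which bears a nitrogen with two methyl groups in `C#CCC(=O)N(C)C` and an ethoxy oxygen in `C#CCC(=O)OCC`.

Two questions are open. How high is the barrier for each member? And which other quantity changes from member to member alongside it?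

For all that follows, energies are given in electronic energy at ωB97M-V/def2-TZVP//B3LYP-D3(BJ)/def2-SVP in the gas phase and a barrier is counted from the separated molecules, unless something else is named. Taking one pyridyl and one carbonyl member side by side, the barrier in electronic energy above the separated molecules at ωB97M-V/def2-TZVP//B3LYP-D3(BJ)/def2-SVP in the gas phase for the 3-pyridyl member, 22.6 kcal/mol, and that for the dimethylcarbamoyl member, 21.7 kcal/mol, are about the same. With the other two members, the barrier in electronic energy above the separated molecules at ωB97M-V/def2-TZVP//B3LYP-D3(BJ)/def2-SVP in the gas phase for the 2-pyridyl member, 22.9 kcal/mol, is higher than that for the ethoxycarbonyl member, 21.7 kcal/mol. The series spans a range of 1.2 kcal/mol between the lowest and the highest value of the barrier in electronic energy above the separated molecules at ωB97M-V/def2-TZVP//B3LYP-D3(BJ)/def2-SVP in the gas phase in the series.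

Now the reaction energy: does it change from member to member along with the barrier? Closing the ring to `C1=C(Cc2cccnc2)CSO1` comes with a reaction energy for the 3-pyridyl member of -52.4 kcal/mol in electronic energy between the separate, relaxed molecules of the two sides at ωB97M-V/def2-TZVP//B3LYP-D3(BJ)/def2-SVP in the gas phase. For `CN(C)C(=O)CC1=COSC1` the calculation has a reaction energy for the dimethylcarbamoyl member of -52.3 kcal/mol in electronic energy between the separate, relaxed molecules of the two sides at ωB97M-V/def2-TZVP//B3LYP-D3(BJ)/def2-SVP in the gas phase. The ring in `CCOC(=O)CC1=COSC1` stands at a reaction energy for the ethoxycarbonyl member of -53.3 kcal/mol in electronic energy between the separate, relaxed molecules of the two sides at ωB97M-V/def2-TZVP//B3LYP-D3(BJ)/def2-SVP in the gas phase. Closure to `C1=C(Cc2ccccn2)CSO1` comes with a reaction energy for the 2-pyridyl member of -51.5 kcal/mol in electronic energy between the separate, relaxed molecules of the two sides at ωB97M-V/def2-TZVP//B3LYP-D3(BJ)/def2-SVP in the gas phase.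

The saddle point can be asked the same question, by way of the two forming distances. How far apart are C3 and C5, and O8 and C6, at that point? The optimised structures have 2.17 Å for C3-C5 and 2.20 Å for O8-C6 at the transition state of the 3-pyridyl member, and 2.20 Å for C3-C5 and 2.15 Å for O8-C6 at the transition state of the dimethylcarbamoyl member. Beside these stand 2.19 Å for C3-C5 and 2.18 Å for O8-C6 at the transition state of the ethoxycarbonyl member, and 2.16 Å for C3-C5 and 2.21 Å for O8-C6 at the transition state of the 2-pyridyl member.

Distances are one measure and bond orders another, and bond orders are Wiberg bond orders in the IAO basis, at B3LYP-D3(BJ)/def2-SVP. How far have the forming bonds come by the saddle point? The two forming bonds have made 32% of their change in bond order on average at the transition state of the 3-pyridyl member, and the two forming bonds have made 32% of their change in bond order on average at the transition state of the dimethylcarbamoyl member. For the other pair, the two forming bonds have made 32% of their change in bond order on average at the transition state of the ethoxycarbonyl member, and the two forming bonds have made 32% of their change in bond order on average at the transition state of the 2-pyridyl member. The transition state is early in all four members.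

How evenly do the two new bonds change in each member? The calculation finds a synchronicity of 0.85 at the transition state of the 3-pyridyl member and a synchronicity of 0.89 at the transition state of the dimethylcarbamoyl member. Beside them stand a synchronicity of 0.87 at the transition state of the ethoxycarbonyl member and a synchronicity of 0.86 at the transition state of the 2-pyridyl member.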